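`C[CH2:7][OH:8].FC(F)(F)[C:1](C1OCCO1)=[O:9]>>C[CH:7]=[O:8].FC(F)(F)[C@H:1](C1OCCO1)[OH:9]`

`C[CH2:7][OH:8].FC(F)(F)[C:1](C1CC1)=[O:9]>>C[CH:7]=[O:8].FC(F)(F)[C@H:1](C1CC1)[OH:9]`

The two reactions shown share their class: either one, taken from left to right as drawn, is an uncatalysed transfer of two hydrogens from an alcohol to a carbonyl group.

The single change between the two structures is the group on C1. The 1,3-dioxolan-2-yl member carries a five-membered ring of three carbons and two oxygens, attached through the carbon that lies between the two oxygens; the cyclopropyl member carries a three-membered ring of carbons. In each member, the left-hand side holds ethanol and a ketone whose carbonyl carbon is C1, and the right-hand side holds acetaldehyde and a secondary alcohol whose carbinol carbon is C1, drawn with a defined configuration. Two bonds are new on the right-hand side, H7-C1 and H8-O9, and two are gone, H7-C7 and O8-H8, in both members alike. C7-O8 rises to a double bond. C1-O9 drops to a single bond. The varied group sits directly on C1, an atom whose bonds change, on both sides of the reaction. It is two bonds away from O9 and, on the right-hand side, two bonds away from H7. C7 and O8 stand in a separate molecule from the varied group on both sides.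

One definition serves both members: right-hand side less left-hand side, taken between the separate, relaxed molecules of the two sides; reaction energies are ranked with their signs, the more negative being the lower, and not ranked at 1.0 kcal/mol or less apart; the level B3LYP-D3(BJ)/def2-SVP and the gas phase are common to the four reaction energies; the same structures, optimised at B3LYP-D3(BJ)/def2-SVP, are used for both kinds of energy, and the harmonic frequencies come from that level; free energy is meant at 298.15 K, with each molecule as an ideal gas at 1 atm.

For the reaction energy in electronic energy the calculation returns -12.5 kcal/mol for the 1,3-dioxolan-2-yl member and -2.6 kcal/mol for the cyclopropyl member; the difference comes to 9.9 kcal/mol, and the lower value belongs to the 1,3-dioxolan-2-yl member.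

The reaction energies in free energy are -11.8 kcal/mol (the 1,3-dioxolan-2-yl member) and -2.5 kcal/mol (the cyclopropyl member): the 1,3-dioxolan-2-yl member is lower in reaction energy by 9.3 kcal/mol.

On paper, the cyclopropyl member's reaction forwards and the 1,3-dioxolan-2-yl member's backwards add up to an exchange, whose energy is the cyclopropyl member's reaction energy less the 1,3-dioxolan-2-yl member's.

The 1,3-dioxolan-2-yl member's reaction energy shifts by +0.7 kcal/mol between electronic energy and free energy; the cyclopropyl member's shifts by +0.1 kcal/mol; the difference reads +9.9 kcal/mol in electronic energy and +9.3 kcal/mol in free energy and so changes by 0.6 kcal/mol.

For 242 pairs from 215 reactions of the class, the median sizes are 0.9 kcal/mol for the shift of a reaction energy and 0.4 kcal/mol for the change of a difference; in eight pairs out of ten the change stays at 0.9 kcal/mol or less; a lower member is named in electronic energy in 153 pairs; in free energy that member stays lower in 142, gives way in none, and the call is too close in 11; this pair was itself counted.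

For one more pair from the class, the difference in free energy can be put equal to the one in electronic energy, a rule that is off by 0.9 kcal/mol or less eight times out of ten; the lower member stays the lower in 142 of 153 pairs that can be ranked; the 0.4 kcal/mol of a difference compares with 0.9 kcal/mol for a reaction energy on its own: at least double; the counts compare one setting with the other and give no verdict on the harmonic treatment.

In this pair the difference changes by 0.6 kcal/mol, within the rule's 0.9 kcal/mol; in electronic energy as in free energy, the lower reaction energy belongs to the 1,3-dioxolan-2-yl member.

How often such an estimate holds was counted on some computed cases of the class; for further cases it may hold less often.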